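`CC(=O)c1ccc([N:3]2[CH2:9][CH2:1][C:8]2=O)cc1>>CC(=O)c1ccc([N:3]=[C:8]=O)cc1.[CH2:9]=[CH2:1]`

`O=[C:8]1[CH2:1][CH2:9][N:3]1C1CCC1>>O=[C:8]=[N:3]C1CCC1.[CH2:1]=[CH2:9]`

Read from left to right, both reactions drawn here are of one class: each is a [2+2] cycloreversion of a beta-lactam to an alkene and an isocyanate.

Start with what the two have in common: each reactant is built on the same four-membered ring, a cyclic amide. Reading round that ring in the 4-acetylphenyl member and the cyclobutyl member alike, N3 is bonded to C8, which carries the carbonyl oxygen; C8 is bonded to the methylene carbon C1, C1 to the methylene carbon C9, and C9 back to N3. Both members break the same two bonds, C1-C8 and C9-N3, and the ring opens into two molecules. C1 and C9 stay bonded, and C1-C9 rises to a double bond. N3 and C8 stay bonded as well, and N3-C8 rises to a double bond. The carbonyl oxygen stays on C8 throughout. The one thing changed is the group on N3, an atom that loses a bond in the reaction. In the 4-acetylphenyl member that group is a benzene ring with an acetyl group para to the nitrogen. In the cyclobutyl member it is a cyclobutane ring, joined through one of its carbons. The group keeps all of its own bonds. The 4-acetylphenyl member gives 4-acetylphenyl isocyanate and ethene, the cyclobutyl member cyclobutyl isocyanate and ethene.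

Two barriers that lie 1.0 kcal/mol or less apart count as too close to call; the geometries come from the gas phase for both media; a barrier means, for both members, the height above the reactant at its lowest located minimum; electronic energy and the level B3LYP-D3(BJ)/def2-SVP apply to every barrier here.

For the 4-acetylphenyl member the barrier in the gas phase is 58.5 kcal/mol, for the cyclobutyl member it is 58.5 kcal/mol: the two are the same to the tenth, too close to call.

The 4-acetylphenyl member comes to a barrier of 58.6 kcal/mol in a conductor-like polarizable continuum model of acetonitrile, the cyclobutyl member to one of 60.3 kcal/mol: the two lie 1.7 kcal/mol apart, and the 4-acetylphenyl member has the lower barrier.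

From the gas phase to the conductor-like model of acetonitrile the 4-acetylphenyl member's barrier moves by +0.1 kcal/mol and the cyclobutyl member's by +1.8 kcal/mol; the gap between the two, counted as the cyclobutyl member's barrier less the 4-acetylphenyl member's, changes from 0.0 kcal/mol to +1.7 kcal/mol, by 1.7 kcal/mol.

Taking the counted pairs of the class together, 41 pairs of 32 reactions, barriers move by 0.7 kcal/mol in the median, gaps by 0.9 kcal/mol, each taken without its sign; in eight of ten pairs the gap moves by 1.3 kcal/mol at most; the order that is called in the gas phase, in 12 pairs, stands in the conductor-like model of acetonitrile in 12, is turned round in none and is too close to call in none; the class's count takes in this pair too.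

For a further pair of this class, carry the gap over from the gas phase to the conductor-like model of acetonitrile unchanged and allow 1.3 kcal/mol, which covers eight cases of ten; a single barrier moves no further here than a gap: 0.7 kcal/mol in the median against 0.9 kcal/mol; none of these numbers says how accurate the continuum model is.

Here the gap moves by 1.7 kcal/mol, which is beyond the allowance of 1.3 kcal/mol; the order of the two is too close to call in the gas phase and called in the conductor-like model of acetonitrile, with the 4-acetylphenyl member the lower.

How often such an estimate holds was counted on some computed cases of the class; for further cases it may hold less often.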